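Which bonds change in the reaction `C[C:5]1=[CH:11][C@@H:3]2[C:2](=O)[O:1][C@H:9]1[CH:6]=[C:8]2c1cccs1>>C[c:5]1[cH:11][cH:3][c:8](-c2cccs2)[cH:6][cH:9]1.O=[C:2]=[O:1]`, and what stands at the reacting atoms? As drawn, from left to right, this step is a retro-Diels-Alder loss of carbon dioxide from the bicyclic adduct of a 2-pyrone and an alkyne.

The reactant is a bicycle with its bridgeheads at C3 and C9, each a stereocentre bearing one hydrogen. Three bridges of two atoms join these bridgeheads: the alkene C11-C5, the alkene C8-C6 and the ester bridge C2-O1. C3 carries the carbonyl carbon C2, and C9 carries the ester oxygen O1. A methyl group sits on C5, the alkene carbon next to C9. A thiophene ring sits on C8, the alkene carbon next to C3, and it is joined through its carbon next to sulfur. C11 and C6 each bear one hydrogen. The methyl group and the thiophene ring stand on reacting atoms, and none of their own bonds appears among the bonds that change.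

Two bonds break, C3-C2 and C9-O1, and both link the ester bridge to the bridgeheads. The bridge leaves as carbon dioxide, in which O1-C2 rises to a double bond and C2 bears two doubly bonded oxygens. The remaining changes lie in the six-membered carbon ring. The four ring bonds at the bridgeheads, C3-C11, C3-C8, C5-C9 and C9-C6, gain double-bond character, while C11-C5 and C8-C6, drawn as double bonds in the reactant, drop in bond order. The new feature of the organic product is its benzene ring, with the methyl group on C5 and the thiophene ring on C8, para to each other, and with C3 and C9 each bearing one hydrogen and two ring neighbours.

B3LYP-D3(BJ)/def2-SVP for energies, geometries and harmonic frequencies alike, an ideal gas at 298.15 K and 1 atm; in this class one molecule passes through the saddle point, and barriers count from the reactant at its lowest located minimum. Added here are the changes in zero-point energy and thermal enthalpy and the entropy term, which is minus the temperature times the change in entropy. In electronic energy 14.4 kcal/mol, in free energy 12.4 kcal/mol: this reaction's correction comes to -2.0 kcal/mol. By itself the entropy term is -0.4 kcal/mol: on one molecule's way to the saddle point, translation and nearly all rotation stay as they were. In the 163 reactions counted for this class the median correction is -1.9 kcal/mol, four in five from -2.2 kcal/mol to -1.5 kcal/mol; here it lies inside that range. Among these reactions a correction of -1.9 kcal/mol brought the electronic barrier to the one in free energy, within a margin of 0.4 kcal/mol, in at least four cases in five. Here: 12.5 kcal/mol with the median correction, 12.4 kcal/mol by the calculation: 0.1 kcal/mol apart, inside the margin.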